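`[CH:7]#[N+:3][S-:4].C[C:6](c1cccs1)=[O:1]`

The ketone stays the same in both reactions: `C[C:6](c1cccs1)=[O:1]`, with its carbonyl carbon C6 and its oxygen O1. The other partner keeps its chain of C7, N3 and S4. What differs is the group on C7: hydrogen in `[CH:7]#[N+:3][S-:4]`, difluoromethyl in `FC(F)[C:7]#[N+:3][S-:4]`. Drawn in full, the difluoromethyl reaction is `FC(F)[C:7]#[N+:3][S-:4].C[C:6](c1cccs1)=[O:1]>>C[C@:6]1(c2cccs2)[S:4][N:3]=[C:7](C(F)F)[O:1]1`. C7-O1 and S4-C6 are the new bonds, O1-C6 drops to a single bond, and N3-C7 drops from a triple to a double bond. The varied group therefore sits directly on an atom that gains a bond.

What has to be known? Does a group in that position touch the barrier at all, and in which direction? For the energies that come, unless the sentence names something else, read every energy as electronic energy at ωB97M-V/def2-TZVP on geometries from B3LYP-D3(BJ)/def2-SVP in the gas phase and every barrier as measured from the separated molecules. On the barrier itself, from the hydrogen member to the difluoromethyl member the barrier in electronic energy above the separated molecules at ωB97M-V/def2-TZVP//B3LYP-D3(BJ)/def2-SVP in the gas phase goes down by 3.9 kcal/mol, from 10.0 kcal/mol to 6.1 kcal/mol.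

A barrier says nothing yet about the structure at its top, and each bond has to be examined there. For the language of bond progress, the bond orders are of Wiberg's kind, in the IAO basis, at B3LYP-D3(BJ)/def2-SVP. The group stands on C7. The bond to ask about next is C7-O1. How long is it, and how long is S4-C6 in each structure? The hydrogen member's saddle point has lengths of 1.87 Å for C7-O1 and 2.80 Å for S4-C6 at the transition state of the hydrogen member. The difluoromethyl member's has lengths of 1.85 Å for C7-O1 and 2.84 Å for S4-C6 at the transition state of the difluoromethyl member. Do these structures really part company on C7-O1, or on the progress of the two new bonds? The two members are about the same in the C7-O1 distance, the share of its change in bond order that C7-O1 has made and the share of its change in bond order that S4-C6 has made, all at the transition state.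

Then S4-C6, at the other end of the chain: does that distance separate the members? The optimised structures settle it: S4-C6 at the transition state of the difluoromethyl member, 2.84 Å, is longer than that bond at the transition state of the hydrogen member, 2.80 Å. Where on the path do these saddle points stand? The transition state is early in both members.

And where does each step end? The products are `C[C@@]1(c2cccs2)OC=NS1` and `C[C@@]1(c2cccs2)OC(C(F)F)=NS1`. In the calculation, the reaction energy in electronic energy between the separate, relaxed molecules of the two sides at ωB97M-V/def2-TZVP//B3LYP-D3(BJ)/def2-SVP in the gas phase for the difluoromethyl member, -39.8 kcal/mol, is lower than that for the hydrogen member, -35.0 kcal/mol.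

One doubt remains: how far does the effect on the barrier hang on the level of the energies? The calculation has it that the barrier in electronic energy above the separated molecules at B3LYP-D3(BJ)/def2-SVP in the gas phase for the difluoromethyl member, 1.0 kcal/mol, is lower than that for the hydrogen member, 5.4 kcal/mol.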